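`C#[C:9][O:1][NH:3][CH:2]1C[CH2:8]1`

Five atoms carry the whole change, C9, O1, N3, C2 and C8, and at the saddle point the reacting atoms form a ring of five. Before any number is trusted, it is worth checking what the drawn structures alone demand.

The reactant is `C#[C:9][O:1][NH:3][CH:2]1C[CH2:8]1`. Here O1 links the alkyne carbon C9 to N3, and N3 stands on C2, a member of the three-membered carbon ring that also holds C8. The product is `C#[C:9][CH2:8]C/[CH:2]=[NH+:3]\[O-:1]`. Reading one against the other, O1-C9 breaks and C2-C8 breaks, so the small ring opens and the alkyne carbon is released from oxygen. C8-C9 forms, so the alkynyl group ends on the methylene carbon that was a ring member. C2-N3 rises to a double bond. In the product N3 bears a formal positive charge and O1 a formal negative one. Nothing is added and nothing leaves: the step is a rearrangement within one molecule.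

What has to be known next? How high is the saddle point above the reactant, and what is the energy of the product relative to it? And, since a barrier is always a barrier at some level, what do other levels give on the same optimised structures?

A convention must come before any energy: what follows is electronic energy at B3LYP-D3(BJ)/def2-SVP in the gas phase wherever nothing else is named, with each barrier counted from the minimum at the reactant end of the path. The saddle point and the minima on both sides of it were optimised at that level, and every other level enters as a single point on those structures.

For the climb, the optimisation level yields a 54.5 kcal/mol barrier in electronic energy above the minimum at the reactant end of the path at B3LYP-D3(BJ)/def2-SVP in the gas phase. For the balance between the two ends it yields a -32.0 kcal/mol reaction energy in electronic energy between the minima at the two ends of the path at B3LYP-D3(BJ)/def2-SVP in the gas phase.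

What part does the dispersion term play in this barrier? With the term left out, the result is a 55.6 kcal/mol barrier in electronic energy above the minimum at the reactant end of the path at B3LYP/def2-SVP//B3LYP-D3(BJ)/def2-SVP in the gas phase. Stated as a shift, at B3LYP-D3(BJ)/def2-SVP, in electronic energy, the D3(BJ) dispersion term lowers the barrier, counted from the minimum at the reactant end of the path, by 1.1 kcal/mol. The product end then comes out as a -32.0 kcal/mol reaction energy in electronic energy between the minima at the two ends of the path at B3LYP/def2-SVP//B3LYP-D3(BJ)/def2-SVP in the gas phase.

What does the next level say? The single points there amount to a 62.4 kcal/mol barrier in electronic energy above the minimum at the reactant end of the path at M06-2X/def2-TZVP//B3LYP-D3(BJ)/def2-SVP in the gas phase. Against the geometry's own level, in electronic energy in the gas phase, the change from B3LYP-D3(BJ)/def2-SVP to M06-2X/def2-TZVP//B3LYP-D3(BJ)/def2-SVP raises the barrier, counted from the minimum at the reactant end of the path, by 7.9 kcal/mol. The companion value is a -26.1 kcal/mol reaction energy in electronic energy between the minima at the two ends of the path at M06-2X/def2-TZVP//B3LYP-D3(BJ)/def2-SVP in the gas phase.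

One level remains to be asked. Its single points amount to a 60.3 kcal/mol barrier in electronic energy above the minimum at the reactant end of the path at ωB97M-V/def2-TZVP//B3LYP-D3(BJ)/def2-SVP in the gas phase, and beside that stands a -29.1 kcal/mol reaction energy in electronic energy between the minima at the two ends of the path at ωB97M-V/def2-TZVP//B3LYP-D3(BJ)/def2-SVP in the gas phase. Set against the optimisation level, in electronic energy in the gas phase, the change from B3LYP-D3(BJ)/def2-SVP to ωB97M-V/def2-TZVP//B3LYP-D3(BJ)/def2-SVP raises the barrier, counted from the minimum at the reactant end of the path, by 5.8 kcal/mol.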